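`CC(C)(C)[N:5]=[N+:2]=[N-:6].COC[CH:7]=[CH2:1]>>COC[C@H:7]1[N:5](C(C)(C)C)[N:2]=[N:6][CH2:1]1`

`C=C[N:5]=[N+:2]=[N-:6].COC[CH:7]=[CH2:1]>>C=C[N:5]1[N:2]=[N:6][CH2:1][C@@H:7]1COC`

Taken from left to right as drawn, the one reaction is a 1,3-dipolar cycloaddition of an azide to an alkene and so is the other.

The tert-butyl member and the vinyl member share one alkene and an azide unit, an unbranched chain of three nitrogen atoms. The alkene has its double bond between C7 and C1: C1 is a terminal methylene, and C7 bears the methoxymethyl group. In the azide, N5 is the end that holds the substituent, N2 is the middle atom with a formal positive charge, and N6 is the free end with a formal negative charge. On the left-hand side of each reaction stand these two separate molecules; on the right-hand side stands one molecule with a five-membered ring of N5, N2, N6, C1 and C7. The ring has two bonds that the left-hand side lacks: N5-C7 forms and N6-C1 forms. N5-N2 drops to a single bond, C7-C1 drops to a single bond, and the formal charges on N2 and N6 are gone. The one group that is changed is the substituent on N5: tert-butyl in the tert-butyl member, vinyl in the vinyl member. On each side it stands directly on N5, an atom whose bonds change; on the right-hand side N5 is a ring atom, bonded to N2 and C7.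

Both reaction energies are defined alike: the difference between the separate, relaxed molecules of the two sides, with the left-hand side subtracted; reaction energies are ranked with their signs, the more negative being the lower, and not ranked at 1.0 kcal/mol or less apart; what is compared throughout is the electronic reaction energy in the gas phase; structures are not part of the comparison: reactants and products are those optimised at B3LYP-D3(BJ)/def2-SVP for both levels.

The reaction energies at B3LYP-D3(BJ)/def2-SVP are -28.1 kcal/mol (the tert-butyl member) and -31.9 kcal/mol (the vinyl member), so that the vinyl member lies 3.8 kcal/mol lower.

The tert-butyl member has a reaction energy of -29.5 kcal/mol at ωB97M-V/def2-TZVP, the vinyl member one of -34.3 kcal/mol: a difference of 4.8 kcal/mol, and the vinyl member lies lower.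

The difference, the vinyl member's reaction energy less the tert-butyl member's, is itself a reaction energy: that of a formal exchange, the vinyl member's reaction run forwards and the tert-butyl member's run backwards.

The step from B3LYP-D3(BJ)/def2-SVP to ωB97M-V/def2-TZVP changes the reaction energy of the tert-butyl member by -1.4 kcal/mol and that of the vinyl member by -2.4 kcal/mol; the difference between the two changes by 1.0 kcal/mol, from -3.8 kcal/mol to -4.8 kcal/mol.

The count for this class covers 490 pairs built from 505 reactions: by size, reaction energies shift by 2.9 kcal/mol in the median and differences change by 0.4 kcal/mol; eight in ten differences change by no more than 0.9 kcal/mol; of 350 pairs with a lower member at B3LYP-D3(BJ)/def2-SVP, that member is still the lower at ωB97M-V/def2-TZVP in 297, the other one in 3, and the call is too close in 50; this pair was itself counted.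

If the pair is a new one of this class, carry the difference at B3LYP-D3(BJ)/def2-SVP over unchanged; eight times out of ten the difference at ωB97M-V/def2-TZVP lies within 0.9 kcal/mol of that; in 297 of the 350 ranked pairs the lower member stays the same; the 0.4 kcal/mol of a difference compares with 2.9 kcal/mol for a reaction energy on its own: at least double; the 0.9 kcal/mol reflects how the differences scatter, not how accurate either level is.

For this pair the rule is off by 1.0 kcal/mol, a miss outside the 0.9 kcal/mol that covers eight pairs in ten; the ranking is the same both times: the vinyl member lies lower at B3LYP-D3(BJ)/def2-SVP and at ωB97M-V/def2-TZVP.

How often such an estimate holds was counted on some computed cases of the class; for further cases it may hold less often.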